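`N[C:9](=O)[N@H+:1]([O-:5])[CH3:4]`

Read from the drawing, the reacting nitrogen N1 of the reactant `N[C:9](=O)[N@H+:1]([O-:5])[CH3:4]` carries four substituents: a hydrogen, the methyl carbon C4, the oxygen O5, and the carbonyl carbon C9, which also bears an amino group; the product is `N[C:9](=O)[NH:1][O:5][CH3:4]`. The class of this step gathers steps that start from one molecule, drawn from a public data set and recomputed alike, in each of which, as here, a carbon-oxygen bond forms and a carbon-nitrogen bond breaks. For the class it counts which bonds change and which of them share an atom, nothing else in the molecule; no member has more than 10 non-hydrogen atoms.

The reactant has six non-hydrogen atoms and no ring. It is a neutral molecule drawn with two formal charges on neighbouring atoms, plus on N1 and minus on O5. O5 has N1 as its one bonded neighbour. C4 has three hydrogens, and N1 is its one bonded heavy atom. C9 carries a doubly bonded oxygen and is joined to N1 by a bond drawn single. With four different substituents, N1 is drawn as a stereocentre. The step transfers the methyl group between these two neighbouring atoms: C4-N1 breaks and C4-O5 forms. C4 is the atom shared by these two bonds. The product is a urea with a methoxy group on N1: O5 now bears C4 and N1, N1 bears a hydrogen, O5 and C9, and both N1 and O5 are drawn uncharged.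

Geometries from B3LYP-D3(BJ)/def2-SVP; on them electronic energies in the gas phase, barriers from the minimum at the reactant end of the path. This step's barrier reads 59.5 kcal/mol at B3LYP-D3(BJ)/def2-SVP and 60.0 kcal/mol at ωB97M-V/def2-TZVP, a move by +0.5 kcal/mol. Its class, 145 steps computed alike, has a median of +0.6 kcal/mol for that change, with eight of ten from -2.4 kcal/mol to +2.8 kcal/mol: this step lies inside that span. A median move of +0.6 kcal/mol is less than the scatter around it: the allowance counts for more than the median; what carries over to a next step computed alike is the barrier at B3LYP-D3(BJ)/def2-SVP plus the class's median, with an allowance of 3.0 kcal/mol, as an estimate of the barrier at ωB97M-V/def2-TZVP: in the class itself that held for eight of ten or more of the steps. If nothing is added, this step's barrier at B3LYP-D3(BJ)/def2-SVP is 0.5 kcal/mol off the one at ωB97M-V/def2-TZVP; the class's median added gives a sum of 60.1 kcal/mol, 0.1 kcal/mol away: within the allowance. The 145 steps counted include this step.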